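Which groups sit on the atoms that react here? Read them off the drawing: `CC(=O)[N:3]=[S@@:9](C#N)[CH2:7][C:5](C)=[CH2:2]>>CC(=O)[N:3]([CH2:2][C:5](C)=[CH2:7])[S:9]C#N`.

As drawn, from left to right, this step is a [2,3] rearrangement of an allyl sulfilimine to an N-allyl sulfenamide.

Start at the nitrogen, N3: what does it carry? An acetyl group, and it is drawn double to the sulfur, S9. S9 bears a cyano group and the methylene carbon C7, and you can see that its configuration is drawn as defined. C7 is bonded to C5, which carries a methyl group and is drawn double to the methylene end C2. Now, which bonds change? C2-N3 forms and C7-S9 breaks. Along the three carbons, C2-C5 drops to a single bond and C5-C7 rises to a double bond, which makes C7 the new methylene end. The nitrogen-sulfur link, drawn double on the left, is drawn single on the right. What do you have in the product? A nitrogen, N3, with three partners: the acetyl group, C2 and S9. The sulfur is bonded to N3 and the cyano group alone.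

Every barrier is taken from the reactant at its lowest located minimum; nothing was optimised in a solvent model: the gas-phase geometries are kept, and the energy in such a model is computed on them as they are; the barriers told here are electronic energies, all at B3LYP-D3(BJ)/def2-SVP.

From a conductor-like polarizable continuum model of acetonitrile to the SMD (solvation model based on density) continuum model of acetonitrile this step's barrier goes from 8.4 kcal/mol to 7.7 kcal/mol, a shift of -0.7 kcal/mol with the change of model.

Across the 70 steps counted in this class, the shifts centre on a median of -0.7 kcal/mol, with eight of ten inside -0.8 kcal/mol to -0.4 kcal/mol; this step belongs to those counted and lies within that span.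

Should a further step of the class come up, take 0.7 kcal/mol off the value in the conductor-like model of acetonitrile, and the result estimates that step's barrier in the SMD model of acetonitrile; that estimate has a margin of 0.3 kcal/mol, the farthest that the span runs from its median; that margin is on the change of model alone.

Put to this step, the rule gives 8.4 kcal/mol less 0.7 kcal/mol, or 7.7 kcal/mol: to the tenth the barrier computed in the SMD model of acetonitrile; without the 0.7 kcal/mol of the rule the gap is 0.7 kcal/mol. On the same geometries the more reliable ωB97M-V/def2-TZVP puts this step's gas-phase barrier 10.2 kcal/mol higher than B3LYP-D3(BJ)/def2-SVP does.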